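`[BH3-:8][NH3+:4].C1CC1[C:1](C1CC1)=[O:2]>>[BH2:8][NH2:4].C1CC1[CH:1](C1CC1)[OH:2]`

`[BH3-:8][NH3+:4].C1COC([C:1](C2CC2)=[O:2])O1>>[BH2:8][NH2:4].C1COC([C@@H:1](C2CC2)[OH:2])O1`

The pair shown is made of two reactions of a single class: from left to right as drawn, a transfer of two hydrogens from an amine borane to a carbonyl group each time.

Both reactions have on the left-hand side the same amine borane, in which B8 is bonded to N4, H8 sits on B8 and H4 on N4, and both have a ketone with carbonyl carbon C1, carbonyl oxygen O2 and a cyclopropyl group on C1. In the cyclopropyl member the second substituent on C1 is another cyclopropyl group. In the 1,3-dioxolan-2-yl member it is a five-membered ring of three carbons and two oxygens, bonded to C1 through the ring carbon that stands between the two ring oxygens. The right-hand side of each reaction holds two molecules: the boron-nitrogen compound, in which B8 and N4 bear two hydrogens each, and the alcohol, in which C1 carries the former H8 and O2 carries the former H4. Two bonds are new on the right-hand side, H8-C1 and H4-O2. Two are gone, B8-H8 and H4-N4. C1-O2 drops to a single bond. The changed group sits on C1 on both sides: on the carbonyl carbon on the left-hand side, and on the carbon bearing H8 and the hydroxyl oxygen O2 on the right-hand side. C1 is an atom whose bonds change.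

What is compared throughout is the electronic reaction energy in the gas phase; lower means more negative or less positive, and a lower member is named only where the two differ by more than 1.0 kcal/mol; for both members the reaction energy is taken between the separate, relaxed molecules of the two sides, right-hand side less left-hand side; structures are not part of the comparison: reactants and products are those optimised at B3LYP-D3(BJ)/def2-SVP for both levels.

At B3LYP/def2-SVP the reaction energy of the cyclopropyl member is -10.6 kcal/mol and that of the 1,3-dioxolan-2-yl member -21.2 kcal/mol: a difference of 10.6 kcal/mol, and the 1,3-dioxolan-2-yl member lies lower.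

At B3LYP-D3(BJ)/def2-SVP, -11.2 kcal/mol is computed as the reaction energy of the cyclopropyl member, -21.4 kcal/mol as that of the 1,3-dioxolan-2-yl member; the two differ by 10.2 kcal/mol, with the 1,3-dioxolan-2-yl member the lower.

On paper, the 1,3-dioxolan-2-yl member's reaction forwards and the cyclopropyl member's backwards add up to an exchange, whose energy is the 1,3-dioxolan-2-yl member's reaction energy less the cyclopropyl member's.

As the level changes, the cyclopropyl member's reaction energy shifts by -0.6 kcal/mol, the 1,3-dioxolan-2-yl member's by -0.2 kcal/mol; the difference reads -10.6 kcal/mol at B3LYP/def2-SVP and -10.2 kcal/mol at B3LYP-D3(BJ)/def2-SVP and so changes by 0.4 kcal/mol.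

From 249 reactions of this class 271 pairs were formed and counted: a reaction energy shifts by 0.5 kcal/mol in the median, a difference by 0.3 kcal/mol (sizes only); eight in ten differences change by 0.6 kcal/mol at most; a lower member can be named at B3LYP/def2-SVP in 202 pairs: at B3LYP-D3(BJ)/def2-SVP the same member is lower in 187, the other in none, and the call is too close in 15; this pair was itself counted.

Given a further pair from this class, no correction is applied: the difference at B3LYP/def2-SVP is taken over at B3LYP-D3(BJ)/def2-SVP, and eight times out of ten that misses by 0.6 kcal/mol or less; in 187 of the 202 ranked pairs the lower member stays the same; the 0.3 kcal/mol of a difference compares with 0.5 kcal/mol for a reaction energy on its own: larger, though not double; the 0.6 kcal/mol reflects how the differences scatter, not how accurate either level is.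

In this pair the difference changes by 0.4 kcal/mol, within the rule's 0.6 kcal/mol; the 1,3-dioxolan-2-yl member stays the lower member, at B3LYP/def2-SVP and at B3LYP-D3(BJ)/def2-SVP.

How often such an estimate holds was counted on some computed cases of the class; for further cases it may hold less often.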